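Start with what you can read off the drawing: `C[Si:1](C)(C)[C:7](c1ccc(Cl)cc1)=[O:8]>>C[Si:1](C)(C)[O:8][C:7]c1ccc(Cl)cc1`. What sits on the reacting carbon? C7 carries three things: the silicon Si1, the oxygen O8 through a double bond, and a benzene ring. That ring has six carbons, and you will find a chlorine on the ring carbon opposite the one bonded to C7. And Si1? It bears three methyl groups beside its bond to C7, four single bonds in all. O8 has C7 as its one partner in the reactant: it is the oxygen of a carbonyl group, with silicon attached directly to the carbonyl carbon. The step drawn here, read from left to right, is a 1,2-shift of silicon from carbon to oxygen in an acylsilane. Which bonds change, then? You can name each one between the labelled atoms. Si1-O8 forms. Si1-C7 breaks. C7-O8 drops to a single bond. Note what stays in place: the three methyl groups remain on Si1, and the chlorinated ring remains on C7, with its chlorine where it was. Neither side carries a formal charge, and no ring opens or closes anywhere in the drawing. What is new in the product? O8 now bears the trimethylsilyl group and links it to C7, and C7 has two single bonds, one to O8 and one to the ring, and no hydrogen: as drawn, it is a carbene carbon. On geometries from B3LYP-D3(BJ)/def2-SVP throughout: electronic energies in the gas phase, with barriers from the reactant at its lowest located minimum. From B3LYP-D3(BJ)/def2-SVP to ωB97M-V/def2-TZVP this step's barrier goes from 35.2 kcal/mol to 28.5 kcal/mol: by -6.7 kcal/mol. Its class, 81 steps computed alike, has a median of -7.1 kcal/mol for that change, with eight of ten from -7.7 kcal/mol to -6.7 kcal/mol: this step lies at the upper edge of that span. What to allow for on a next step of this class computed alike: 0.6 kcal/mol around the barrier at B3LYP-D3(BJ)/def2-SVP with the class's median added, as in eight of ten or more of these steps. For this step the sum is 28.1 kcal/mol and the barrier at ωB97M-V/def2-TZVP 28.5 kcal/mol: 0.4 kcal/mol apart, within the allowance; with nothing added the two barriers lie 6.7 kcal/mol apart; this step is one of the 81 steps counted.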